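Which bonds have to change when `C[Si](C)(C)C[SiH2:5][CH2:3]/[CH:9]=[CH:6]/C>>C[Si](C)(C)C[SiH2:5][C@H:6](C)[CH:9]=[CH2:3]` runs from left to right?

Si5-C6 has to be made and Si5-C3 has to be broken. As drawn, from left to right, this step is a 1,3-silyl shift of an allylsilane. Take the reactant atom by atom. It is a silane whose central silicon, Si5, carries two hydrogens and two carbon substituents. One substituent is a trimethylsilylmethyl group: a methylene links Si5 to a second silicon, and that second silicon bears three methyl groups. None of the atoms in that group is labelled, and none of its bonds changes. The other substituent is the butenyl chain that reacts. Its methylene carbon C3 is bonded to Si5 and to C9 and bears two hydrogens. C9 bears one hydrogen and is double-bonded to C6. C6 bears one hydrogen and the terminal methyl group of the chain, and the double bond is drawn trans. The three labelled carbons thus form an allyl unit, with silicon at the C3 end and the methyl group at the C6 end. Along the carbon chain, C3-C9 rises to a double bond and C9-C6 drops to a single bond. New in the product is a terminal vinyl group, with C3 as a methylene end that bears two hydrogens and no silicon. C6 now bears Si5, the methyl group, one hydrogen and C9, and it is a stereocentre as drawn. Si5 keeps its two hydrogens and its trimethylsilylmethyl group.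

Gas phase, electronic energies, barriers from the reactant at its lowest located minimum; the geometries come from B3LYP-D3(BJ)/def2-SVP. Between B3LYP-D3(BJ)/def2-SVP and ωB97M-V/def2-TZVP this step's barrier moves by -2.7 kcal/mol: from 50.6 kcal/mol to 47.9 kcal/mol. For that change the class's median is -1.5 kcal/mol over 138 steps computed alike; eight of ten lie between -2.7 kcal/mol and 0.0 kcal/mol; this step lies at the lower edge of that span. In eight of ten or more of these steps the class's median, added to the barrier at B3LYP-D3(BJ)/def2-SVP, gave the barrier at ωB97M-V/def2-TZVP to within 1.5 kcal/mol: on a next step of the class computed alike allow for that much. This step's own sum, 49.1 kcal/mol, misses its barrier at ωB97M-V/def2-TZVP by 1.2 kcal/mol: within the allowance; with nothing added the two barriers lie 2.7 kcal/mol apart; this step is one of the 138 steps counted.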